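What are the two ways methyl azide can add to this alkyne, and how high is the barrier on each?

Both ways start from the same two molecules, `C[N:6]=[N+:4]=[N-:8]` and `COC(OC)[C:3]#[CH:5]`, and they differ in how the ends pair up. Read the azide along its chain: a methyl group sits on N6, N4 stands in the middle, and N8 is the bare terminal nitrogen. The alkyne has two carbons: C3 carries the carbon with the two methoxy groups, and C5 carries a hydrogen. We call C3 the substituted carbon and N6 the substituted nitrogen. Each end of the nitrogen chain needs one end of the triple bond, and that leaves exactly two pairings.

One pairing puts the substituted carbon at the substituted nitrogen: `C[N:6]=[N+:4]=[N-:8].COC(OC)[C:3]#[CH:5]>>COC(OC)[c:3]1[n:6](C)[n:4][n:8][cH:5]1`. Here N6-C3 and N8-C5 form, and the product is `COC(OC)c1cnnn1C`, with the methyl-bearing nitrogen directly bonded to the ring carbon that holds the side chain. The other pairing puts the substituted carbon at the terminal nitrogen: `C[N:6]=[N+:4]=[N-:8].COC(OC)[C:3]#[CH:5]>>COC(OC)[c:3]1[n:8][n:4][n:6](C)[cH:5]1`. Here N6-C5 and N8-C3 form, and the product is `COC(OC)[c:3]1[cH:5][n:6](C)[n:4][n:8]1`, where C5 lies between N6 and C3. Each pairing makes two new bonds and closes a ring of five atoms: N6, N4, N8, C3 and C5.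

So three questions stand open. At each transition state, how far has each of the two new bonds come? Which pairing has the lower barrier, and by how much? And what differs between the two transition states?

One definition comes in here: by bond order is meant the Wiberg bond order in the IAO basis, by charge the IAO charge, at B3LYP-D3(BJ)/def2-SVP.

Take the pairing of N6 with C3, where the five reacting atoms form a ring at the transition state. N8-C5 at the transition state of the substituted carbon at substituted nitrogen path, 2.16 Å, is shorter than N6-C3, 2.21 Å. As for progress along the two bonds, at the transition state of the substituted carbon at substituted nitrogen path, N8-C5 and N6-C3 are about equally far along.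

Now take the pairing of N6 with C5, whose transition state is again a ring of five reacting atoms. N6-C5 at the transition state of the substituted carbon at terminal nitrogen path, 2.18 Å, and N8-C3, 2.19 Å, are about the same. As for progress here, at the transition state of the substituted carbon at terminal nitrogen path, N6-C5 and N8-C3 are about equally far along.

The geometry is in hand, and the heights come next. The setting, unless another is named: electronic energy, ωB97M-V/def2-TZVP//B3LYP-D3(BJ)/def2-SVP, the gas phase, with a barrier measured from the separated molecules. With that setting in place, going from the substituted carbon at terminal nitrogen path to the substituted carbon at substituted nitrogen path lowers the barrier in electronic energy above the separated molecules at ωB97M-V/def2-TZVP//B3LYP-D3(BJ)/def2-SVP in the gas phase by 1.8 kcal/mol, from 18.6 kcal/mol to 16.8 kcal/mol. Put as a verdict, the substituted carbon at substituted nitrogen path is favoured over the substituted carbon at terminal nitrogen path, of the paths computed.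

Where along each path does the saddle point stand? The transition state is early in both paths.

Next come the charges at those saddle points. The two paths are about the same in the charge on N6 and the charge on N8, all at the transition state. The alkyne carbons are the atoms left to look at. The pairing of N6 with C5 has C5 with a charge of -0.19 e at the transition state of the substituted carbon at terminal nitrogen path and C3 with a charge of -0.06 e. The pairing of N6 with C3 has C3 with a charge of -0.03 e at the transition state of the substituted carbon at substituted nitrogen path and C5 with a charge of -0.20 e.

And the products themselves, how do their energies compare? The reaction energy in electronic energy between the separate, relaxed molecules of the two sides at ωB97M-V/def2-TZVP//B3LYP-D3(BJ)/def2-SVP in the gas phase on the substituted carbon at terminal nitrogen path, -78.8 kcal/mol, and that on the substituted carbon at substituted nitrogen path, -79.0 kcal/mol, are about the same.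

One comparison of the two barriers remains. The barrier in electronic energy above the separated molecules at B3LYP-D3(BJ)/def2-SVP in the gas phase on the substituted carbon at terminal nitrogen path, 13.2 kcal/mol, is higher than that on the substituted carbon at substituted nitrogen path, 10.3 kcal/mol.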